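`O=C(C)c1c(cc[nH]1)[O:6][C@@H:1]1[O:5][C@@H:9]([C@@H:2]([OH:3])[C@H:4]([OH:8])[C@H:7]1[O:10][C@H]1[C@H](O)[C@@H](O)[C@H](O)[C@@H](C)O1)[CH3:11]`

A pyrrole ring and a second sugar ring sit next to the moving part. The pyrrole ring is attached through O6 to C1; it carries an acetyl group on the carbon beside its nitrogen, and O6 stands on the neighbouring ring carbon. The second sugar ring is attached through O10 to C7; it holds a ring oxygen, a methyl group and three hydroxyl groups, and its acetal carbon bears O10. The whole glycoside is drawn here: `O=C(C)c1c(cc[nH]1)[O:6][C@@H:1]1[O:5][C@@H:9]([C@@H:2]([OH:3])[C@H:4]([OH:8])[C@H:7]1[O:10][C@H]1[C@H](O)[C@@H](O)[C@H](O)[C@@H](C)O1)[CH3:11]`. The step is a tetrahydropyran ring moving out of its chair. The atoms that move are those of the ring C1-C7-C4-C2-C9-O5. C1 is an acetal carbon, bonded to both O5 and O6. Hydroxyl oxygen O8 sits on C4, hydroxyl oxygen O3 sits on C2, and methyl carbon C11 sits on C9. All bonds stay in place along the path, and the stereocentres of the drawing stay as drawn. Both energies and geometries are those of a neural network potential named OrbMol v2. The drawing leaves several matters open. Which chair does the ring occupy at the start, with its substituents at C1 and C7 in which positions? What form does it reach at the end of the step? Does the total pucker stay the same along the way? How much energy does the passage cost in each direction? The chair is the one in which O6 on C1 is equatorial, O10 on C7 is equatorial, O8 on C4 is equatorial, O3 on C2 is equatorial and C11 on C9 is equatorial. The ring starts as a chair and finishes as a boat-like form. Across the path, the total pucker of the ring is 0.57 Å in the chair, 0.56 Å at the top and 0.71 Å in the boat-like form. The potential mimics ωB97M-V/def2-TZVPD. The energies belong to the same path and the same atoms. The zero is the starting minimum, with gas-phase electronic energy. The passage from the chair over the top requires a barrier of 6.4 kcal/mol. The path began from one starting conformer. The step ends 3.9 kcal/mol above its start. The boat-like form sits behind a barrier of 2.5 kcal/mol for the way back. The step stops before the other chair, which was left out.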